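I start with the ring of four reacting atoms at the saddle point, and I need the drawing for that: `C/[CH:9]=[C:2](/C)N.[H]/[N:5]=[C:3](/C)N>>C[C@@:3]1(N)[NH:5][C@:2](C)(N)[C@@H:9]1C`. Now I read it. The first molecule has a double bond between C2 and C9. C2 carries a methyl group and an amino group. C9 carries a methyl group and a hydrogen. The second molecule has a double bond between C3 and N5. C3 carries a methyl group and an amino group, and N5 carries a hydrogen. The product joins the two molecules. I see two new bonds. C3-C9 forms. N5-C2 forms. C2-C9 drops to a single bond. C3-N5 drops to a single bond. Those four bonds are the four sides of the ring I began with.

Now the energy. How high is this saddle point above the two separated molecules? And how far does that height differ from one level to another? I fix the geometry next. The saddle point and the minima on both sides were optimised at B3LYP-D3(BJ)/def2-SVP. Every other level is a single point on those same structures. The level is B3LYP-D3(BJ)/def2-SVP in the gas phase and the energies are given in electronic energy, unless something else is named; a barrier is counted from the separated molecules.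

I begin at the level of the geometry, where the calculation finds a 49.0 kcal/mol barrier in electronic energy above the separated molecules at B3LYP-D3(BJ)/def2-SVP in the gas phase. Now the single points, one level after another. The first comes out with a 58.3 kcal/mol barrier in electronic energy above the separated molecules at B3LYP/def2-SVP//B3LYP-D3(BJ)/def2-SVP in the gas phase. The second single point yields a 55.0 kcal/mol barrier in electronic energy above the separated molecules at M06-2X/def2-TZVP//B3LYP-D3(BJ)/def2-SVP in the gas phase. The third brings a 53.7 kcal/mol barrier in electronic energy above the separated molecules at ωB97M-V/def2-TZVP//B3LYP-D3(BJ)/def2-SVP in the gas phase.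

That settles the heights. What separates each of them from the number at the geometry's level? I keep the same order. In electronic energy in the gas phase, the change from B3LYP-D3(BJ)/def2-SVP to B3LYP/def2-SVP//B3LYP-D3(BJ)/def2-SVP raises the barrier, counted from the separated molecules, by 9.3 kcal/mol. For the second single point, in electronic energy in the gas phase, the change from B3LYP-D3(BJ)/def2-SVP to M06-2X/def2-TZVP//B3LYP-D3(BJ)/def2-SVP raises the barrier, counted from the separated molecules, by 6.0 kcal/mol. For the third, in electronic energy in the gas phase, the change from B3LYP-D3(BJ)/def2-SVP to ωB97M-V/def2-TZVP//B3LYP-D3(BJ)/def2-SVP raises the barrier, counted from the separated molecules, by 4.7 kcal/mol.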